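I start with the ring of reacting atoms at the saddle point, five of them, in this step: `COC(=O)[CH:4]=[N+:7]=[N-:9].CCO[C:5]#[CH:3]>>CCO[C:5]1=[CH:3][N:9]=[N:7][C@H:4]1C(=O)OC`. Going round it, I meet C4, N7, N9, C3 and C5. C4 carries the ester group and a hydrogen, and it is bonded to N7. N9 is the end of the nitrogen pair. C5 carries the ethoxy group, and C3 carries a hydrogen. Two bonds form: C4-C5 and N9-C3. C4-N7 drops to a single bond. C5-C3 is drawn triple on the left and double on the right. The step drawn here, read from left to right, is a 1,3-dipolar cycloaddition of a diazo compound to an alkyne. The shape at the saddle point is s-cis: the carbonyl group on C4 has its oxygen on the same side of its bond to C4 as the double bond C4-N7.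

The saddle point and the minima on both sides were optimised at B3LYP-D3(BJ)/def2-SVP, in the gas phase. Every other level is a single point on those geometries. I have three questions. How high is the barrier at the level of the geometry? What does each other level give? How far does each of those stand from the value I begin with?

I need a convention before I write any energy down. Here it is: unless something else is named, an energy here is an electronic energy at B3LYP-D3(BJ)/def2-SVP in the gas phase, and a barrier is counted from the separated molecules. For my step, the calculation gives a barrier above the separated molecules, in electronic energy at B3LYP-D3(BJ)/def2-SVP in the gas phase that comes to 15.5 kcal/mol.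

Now I go through the other levels by name, one functional after another, and within a functional one basis set after another. I begin with the same functional name and another basis set, and I write down a barrier above the separated molecules, in electronic energy at B3LYP-D3(BJ)/6-31G(d)//B3LYP-D3(BJ)/def2-SVP in the gas phase that comes to 13.8 kcal/mol. The second functional name brings a barrier above the separated molecules, in electronic energy at PBE0-D3(BJ)/def2-SVP//B3LYP-D3(BJ)/def2-SVP in the gas phase that comes to 14.8 kcal/mol. The third name comes with three basis sets. Its entry on the basis set I have already used is a barrier above the separated molecules, in electronic energy at ωB97X-D/def2-SVP//B3LYP-D3(BJ)/def2-SVP in the gas phase that comes to 18.8 kcal/mol. I note next a barrier above the separated molecules, in electronic energy at ωB97X-D/6-311+G(d,p)//B3LYP-D3(BJ)/def2-SVP in the gas phase that comes to 20.4 kcal/mol. I close the list with a barrier above the separated molecules, in electronic energy at ωB97X-D/def2-TZVP//B3LYP-D3(BJ)/def2-SVP in the gas phase that comes to 22.2 kcal/mol.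

What about the two ends of the step? I keep the same order. The level of the geometry has a reaction energy of -54.5 kcal/mol between the separate, relaxed molecules of the two sides, in electronic energy at B3LYP-D3(BJ)/def2-SVP in the gas phase. I set beside it a reaction energy of -58.9 kcal/mol between the separate, relaxed molecules of the two sides, in electronic energy at B3LYP-D3(BJ)/6-31G(d)//B3LYP-D3(BJ)/def2-SVP in the gas phase. Then I write a reaction energy of -62.7 kcal/mol between the separate, relaxed molecules of the two sides, in electronic energy at PBE0-D3(BJ)/def2-SVP//B3LYP-D3(BJ)/def2-SVP in the gas phase. The third name opens with a reaction energy of -59.9 kcal/mol between the separate, relaxed molecules of the two sides, in electronic energy at ωB97X-D/def2-SVP//B3LYP-D3(BJ)/def2-SVP in the gas phase. It continues with a reaction energy of -56.5 kcal/mol between the separate, relaxed molecules of the two sides, in electronic energy at ωB97X-D/6-311+G(d,p)//B3LYP-D3(BJ)/def2-SVP in the gas phase. Its final entry is a reaction energy of -54.8 kcal/mol between the separate, relaxed molecules of the two sides, in electronic energy at ωB97X-D/def2-TZVP//B3LYP-D3(BJ)/def2-SVP in the gas phase.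

That leaves my third question, and I return to the barrier. I hold each level against the level of the geometry, in the order I have used so far. The basis set comes up for the first functional name. In electronic energy in the gas phase, the change from B3LYP-D3(BJ)/def2-SVP to B3LYP-D3(BJ)/6-31G(d)//B3LYP-D3(BJ)/def2-SVP lowers the barrier, counted from the separated molecules, by 1.7 kcal/mol. I take the second name now. In electronic energy in the gas phase, the change from B3LYP-D3(BJ)/def2-SVP to PBE0-D3(BJ)/def2-SVP//B3LYP-D3(BJ)/def2-SVP moves the barrier, counted from the separated molecules, by 0.7 kcal/mol, which counts as about the same. I go on to the third name, one basis set at a time. In electronic energy in the gas phase, the change from B3LYP-D3(BJ)/def2-SVP to ωB97X-D/def2-SVP//B3LYP-D3(BJ)/def2-SVP raises the barrier, counted from the separated molecules, by 3.3 kcal/mol. I take its second basis set. In electronic energy in the gas phase, the change from B3LYP-D3(BJ)/def2-SVP to ωB97X-D/6-311+G(d,p)//B3LYP-D3(BJ)/def2-SVP raises the barrier, counted from the separated molecules, by 4.9 kcal/mol. One entry remains. In electronic energy in the gas phase, the change from B3LYP-D3(BJ)/def2-SVP to ωB97X-D/def2-TZVP//B3LYP-D3(BJ)/def2-SVP raises the barrier, counted from the separated molecules, by 6.7 kcal/mol.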